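In `C[C@:1]1(c2c(F)c(F)c(F)c(F)c2F)[CH2:4][C:3](=O)[O:6]1` a four-membered ring joins C1, C4, C3 and O6. C1 carries a methyl group and a pentafluorophenyl group beside its two ring bonds; C4 is a methylene group; C3 bears the carbonyl oxygen outside the ring and is bonded to the ring oxygen O6. The step takes the ring apart into the alkene `[CH2:4]=[C:1](C)c1c(F)c(F)c(F)c(F)c1F` and carbon dioxide, `O=[C:3]=[O:6]`. C4-C3 breaks and C1-O6 breaks, while C4-C1 rises to a double bond and O6-C3 rises to a double bond.

From these structures the forecaster reasoned that the opening of the ring would be uneven, with positive charge expected to build at C1 and negative charge on the departing oxygen. The groups on C1 should then decide how well that charge is carried. The forecaster thought that a tertiary carbon next to an aryl ring would help, and it reasoned that the five fluorine atoms would take away part of the help that a plain aryl ring would offer. The barrier was therefore expected to lie somewhat under that of an unsubstituted ring of this kind. For the reaction energy the forecaster argued that the opening of the small ring and the formation of carbon dioxide would outweigh the two lost single bonds, and it expected a clear release of energy.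

How high is the climb, and counted how? Throughout, energies are given in electronic energy at ωB97M-V/def2-TZVP//B3LYP-D3(BJ)/def2-SVP in the gas phase, unless something else is named, and a barrier is counted from the reactant at its lowest located minimum. For this saddle point the calculation gives a barrier in electronic energy above the reactant at its lowest located minimum at ωB97M-V/def2-TZVP//B3LYP-D3(BJ)/def2-SVP in the gas phase that comes to 40.5 kcal/mol. On the height of the climb, the blind forecast of 36.0 kcal/mol for the barrier in electronic energy above the reactant at its lowest located minimum at ωB97M-V/def2-TZVP//B3LYP-D3(BJ)/def2-SVP in the gas phase was 4.5 kcal/mol too low. Across the whole step the separated alkene and carbon dioxide stand against the lactone with a reaction energy in electronic energy between the separate, relaxed molecules of the two sides at ωB97M-V/def2-TZVP//B3LYP-D3(BJ)/def2-SVP in the gas phase that comes to -9.6 kcal/mol. The blind forecast of -18.0 kcal/mol for the reaction energy in electronic energy between the separate, relaxed molecules of the two sides at ωB97M-V/def2-TZVP//B3LYP-D3(BJ)/def2-SVP in the gas phase was 8.4 kcal/mol too low.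

The starting point of the count comes next. The same saddle point also has a barrier in electronic energy above the minimum at the reactant end of the path at ωB97M-V/def2-TZVP//B3LYP-D3(BJ)/def2-SVP in the gas phase that comes to 40.5 kcal/mol.

The level of theory is the next thing to vary: keeping the structures of the saddle point and of the minima on both sides as B3LYP-D3(BJ)/def2-SVP gave them, the barrier in electronic energy above the reactant at its lowest located minimum in the gas phase is 33.6 kcal/mol at B3LYP-D3(BJ)/def2-SVP, 43.4 kcal/mol at M06-2X/6-31G(d), 39.1 kcal/mol at ωB97X-D/6-311+G(d,p), 42.1 kcal/mol at ωB97X-D/def2-SVP and 40.5 kcal/mol at ωB97M-V/def2-TZVP. Set against the level of the geometry, in electronic energy in the gas phase, the change from B3LYP-D3(BJ)/def2-SVP to M06-2X/6-31G(d)//B3LYP-D3(BJ)/def2-SVP raises the barrier, counted from the reactant at its lowest located minimum, by 9.7 kcal/mol. Likewise, in electronic energy in the gas phase, the change from B3LYP-D3(BJ)/def2-SVP to ωB97X-D/def2-SVP//B3LYP-D3(BJ)/def2-SVP raises the barrier, counted from the reactant at its lowest located minimum, by 8.5 kcal/mol. With the other basis set for that functional, in electronic energy in the gas phase, the change from B3LYP-D3(BJ)/def2-SVP to ωB97X-D/6-311+G(d,p)//B3LYP-D3(BJ)/def2-SVP raises the barrier, counted from the reactant at its lowest located minimum, by 5.5 kcal/mol.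

The medium comes at the end. For acetonitrile, going from the gas phase to a conductor-like polarizable continuum model of acetonitrile at B3LYP-D3(BJ)/def2-SVP, in electronic energy, lowers the barrier, counted from the reactant at its lowest located minimum, by 3.8 kcal/mol, and going from the gas phase to the SMD (solvation model based on density) continuum model of acetonitrile at B3LYP-D3(BJ)/def2-SVP, in electronic energy, lowers the barrier, counted from the reactant at its lowest located minimum, by 3.4 kcal/mol. For toluene, going from the gas phase to a conductor-like polarizable continuum model of toluene at B3LYP-D3(BJ)/def2-SVP, in electronic energy, lowers the barrier, counted from the reactant at its lowest located minimum, by 1.9 kcal/mol, and going from the gas phase to the SMD (solvation model based on density) continuum model of toluene at B3LYP-D3(BJ)/def2-SVP, in electronic energy, lowers the barrier, counted from the reactant at its lowest located minimum, by 1.5 kcal/mol.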